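You asked where to begin reading this step, and the reply is with the groups on the metal, here in an iron pincer hydride that meets a ketone: `COc1cc([C:5](CCc2ccncc2)=[O:9])cc(OC)c1OC.[FeH2:4]<-1<-2(<-[P:1](C(C)C)(C(C)C)CC[NH:8]1CC[P:3]2(C(C)C)C(C)C)<-[C-]#[O+]>>COc1cc([C@@H:5](CCc2ccncc2)[O-:9])cc(OC)c1OC.[FeH+:4]<-1<-2(<-[P:1](CC[NH:8]1CC[P:3]2(C(C)C)C(C)C)(C(C)C)C(C)C)<-[C-]#[O+]`

In the starting complex Fe4 bears carbon monoxide and an amine pincer with two diisopropylphosphino arms. The pincer reaches Fe4 through three atoms, P1, N8 and P3, and Fe4 also carries two hydrides, H4a and H4b. In the drawing an arrow marks a bond for which the ligand gives both electrons. Now read the whole line from start to end.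

The step is the shift of a hydride from a pincer complex of iron to a carbonyl group, as far as the ion pair.

The partner is a ketone: C5 carries O9, an aromatic ring with methoxy groups, and a chain ending in an aromatic ring with a nitrogen.

Behind both geometries and energies stands the neural network potential OrbMol v2.

How do the partners begin? At the start the two molecules form one complex. Which hydride moves, and which atom takes it? As the drawing has it, C5-H4a forms, and Fe4-H4a breaks. In the end drawing O9 carries a negative charge and Fe4 a positive one, while H4b and the carbon monoxide remain on Fe4, and C5 is drawn as a stereocentre.

The drawing leaves several things open, so let us ask them in turn. Which spin state do we work in? All three points were computed with paired spins, as a singlet. What becomes of H8 on the pincer? H8 stays on N8, and at the end it holds O9 in an ion pair, and its own move was not followed. Does H4a part from the metal completely? At the end H4a still bridges to Fe4, although the drawing gives no bond. What can we say of the distances at the two ends? No bond lengths are given for the start and the end, as too few were checked.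

That leaves the saddle point for the shape. Where is H4a on its way from metal to carbon? At the transition state C5-H4a comes to 1.63 Å, and Fe4-H4a is 1.65 Å in the transition structure. What is happening at the oxygen end of the ketone? O9-C5 comes to 1.25 Å at the transition state, and at the transition state O9···H8 is 1.81 Å. And the atom that holds H8? At the saddle point N8-H8 comes to 1.03 Å. What about the atoms that stay on the iron? At the transition state Fe4-N8 measures 2.07 Å, and at the saddle point Fe4-P1 comes to 2.19 Å. Fe4-P3 is 2.23 Å in the transition state, and Fe4-H4b reads 1.54 Å at the transition state.

Now for the energies, and first a word on how they were made.

OrbMol v2 aims to copy ωB97M-V/def2-TZVPD; a small network taught at this level on similar steps corrected the electronic energies.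

Zero-point energy is not part of the electronic energies, and a hydrogen moves in this step.

Counting starts at the starting form, in gas-phase electronic energy.

What does the step cost? It takes a climb of 7.8 kcal/mol to the saddle point.

A single conformer and arrangement of the partners was followed, and a lower one may exist.

Where does the ion pair land? The end lies 4.0 kcal/mol above the start, and from there it faces a return barrier of 3.8 kcal/mol.

Only this one step of the cycle was calculated.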